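Start with what is drawn. The reactant `[CH2:2]=[CH:3][O:4][C@H:9]([CH:1]=[CH2:5])c1ccoc1` is an ether whose oxygen O4 ties two pieces to each other. On one side sits a vinyl group, C3 bonded to O4 and doubly bonded to the terminal methylene C2. On the other side sits C9, a carbon with one hydrogen that carries three things: the oxygen, a furan ring attached through one of its carbons, and a second vinyl group made of C1 and the terminal methylene C5. Read along the chain, the reacting atoms are C2, C3, O4, C9, C1 and C5. The product `O=CCC/C=C\c1ccoc1` is an aldehyde with a chain of two methylene groups leading to an alkene that is joined directly to the furan.

Comparing the two drawings gives the bookkeeping. C2-C5 forms between the two methylene ends. O4-C9 breaks. C3-O4 rises to a double bond and becomes the aldehyde carbonyl, and C9-C1 rises to a double bond next to the furan. C2-C3 drops to a single bond, and C1-C5 drops to a single bond. At the transition state the reacting atoms form a ring of six atoms in a chair shape.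

A forecaster who saw only these drawings worked out what to look for. The forecaster reasoned that positive charge building at C9 would be steadied by the furan ring, so the loosening of the carbon-oxygen bond should run ahead. It reasoned that the new carbon-carbon bond joins two plain methylene ends with no special help, so that bond should trail. The forecaster judged that the saddle point would sit in the middle of the bond changes. It thought that the furan group on the bond-breaking carbon should bring the barrier below that of the unsubstituted parent ether. The forecaster expected a single continuous motion through one saddle point with no intermediate.

Now follow the computed path from the ether end. Two conventions come in at this point: energies are given in electronic energy at B3LYP-D3(BJ)/def2-SVP in the gas phase, unless something else is named, and a barrier is counted from the minimum at the reactant end of the path, and bond orders are Wiberg bond orders in the IAO basis.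

The thing to watch at the start is the distance between the two methylene ends and the state of the ether bond at C9: at 2% of the stretch of the path in which the bonds change the electronic energy at B3LYP-D3(BJ)/def2-SVP in the gas phase is 10.4 kcal/mol above the minimum at the reactant end of the path, with C2-C5 at 2.81 Å (bond order 0.04), O4-C9 at 1.48 Å (0.86).

Where is the top of the climb? In the calculation the transition state lies at 42% of the stretch of the path in which the bonds change. The height there is a barrier in electronic energy above the minimum at the reactant end of the path at B3LYP-D3(BJ)/def2-SVP in the gas phase that comes to 22.6 kcal/mol. Energies recomputed on the same geometries give a barrier in electronic energy above the minimum at the reactant end of the path at ωB97M-V/def2-TZVP//B3LYP-D3(BJ)/def2-SVP in the gas phase that comes to 29.3 kcal/mol. On the height, the blind forecast of 25.0 kcal/mol for the barrier in electronic energy above the minimum at the reactant end of the path at B3LYP-D3(BJ)/def2-SVP in the gas phase came out 2.4 kcal/mol too high. The blind forecast that the transition state would be central holds: judged by how far the bond changes have come, the transition state is central.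

Past the top, look again at the same two bonds on the way to the aldehyde: at 73% of the stretch of the path in which the bonds change the electronic energy at B3LYP-D3(BJ)/def2-SVP in the gas phase is 12.1 kcal/mol above the minimum at the reactant end of the path, with C2-C5 at 2.04 Å (bond order 0.67), O4-C9 at 2.25 Å (0.12).

Do the two bonds change as a pair or in sequence? Turning to that sequence: the blind forecast that O4-C9 would change before C2-C5 along the path holds: along the path O4-C9 changes before C2-C5. As for the form of the whole path, the forecast that the path would run in one stage holds: along the path the bonds change in one stage.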